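The bonds that have to be made and the bonds that have to change can all be read from the reaction as drawn: `CO[C:8]1=[CH:3]C[CH:1]=[CH:5]1.C[N:2]=[O:7]>>CO[C:8]1=[CH:5][C@@H:1]2C[C@H:3]1[N:2](C)[O:7]2`. The step drawn here, read from left to right, is a hetero-Diels-Alder reaction of a diene with a heterodienophile.

Two bonds form, C3-N2 and C1-O7. The diene is a methoxycyclopentadiene, a five-membered carbon ring with the double bonds C3-C8 and C1-C5, joined through the single bond C8-C5, and with a methylene carbon linking C3 and C1. The methoxy group stands on C8, an inner carbon of the diene, right next to C3. The two ends of the diene are C3 and C1, and each bears one hydrogen. The other molecule is nitrosomethane, with the double bond N2-O7 and a methyl group on N2, while O7 bears no further group.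

C3-C8 drops to a single bond, C1-C5 drops to a single bond, and N2-O7 drops to a single bond. C8-C5 rises to a double bond. Every pair of atoms bonded in the reactants stays bonded in the product. The transition state is endo, and at it the reacting atoms form a ring of six atoms.

The product is a bridged bicycle: the nitrogen-oxygen unit spans C3 and C1, and the methylene carbon bridges the same two atoms. C3 now bears nitrogen, C1 bears oxygen, and each keeps its hydrogen.

Both barriers are electronic energies in the gas phase, counted from the separated molecules, on geometries from B3LYP-D3(BJ)/def2-SVP. +0.4 kcal/mol: by so much this step's barrier moves from M06-2X/def2-TZVP, 12.8 kcal/mol, to ωB97M-V/def2-TZVP, 13.2 kcal/mol. That move has a median of -0.2 kcal/mol in its class (638 steps computed alike) and runs from -1.2 kcal/mol to +0.8 kcal/mol in eight of ten: this step lies inside that span. Between M06-2X/def2-TZVP and ωB97M-V/def2-TZVP the class's median move is small, -0.2 kcal/mol: on a next step of this class computed alike it is the allowance that counts: 1.0 kcal/mol around the barrier at M06-2X/def2-TZVP with the median added, as in eight of ten or more of these steps. Tried on this step: 12.6 kcal/mol expected, 13.2 kcal/mol found at ωB97M-V/def2-TZVP: off by 0.6 kcal/mol, inside the allowance.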